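In the reactant `[H]/[N:4]=[N:3]/C(N)=[C:8](/O)[O:9]C` the carbon C8 carries a hydroxyl group and the methoxy oxygen O9, and it is double-bonded to a carbon that bears an amino group and the nitrogen N3. N3 is in turn double-bonded to N4, the terminal nitrogen, which holds one hydrogen. The product `[H]/[O+]=[C-:8]/C(=[NH2+])[N:3]([NH-:4])[O:9]C` shows the methoxy group on N3, while C8 keeps only its hydroxyl oxygen and its carbon neighbour. The drawn product also carries four formal charges: positive on the hydroxyl oxygen and on the former amino nitrogen, negative on C8 and on N4. Two bonds must therefore break or form as drawn. The bond C8-O9 breaks. The bond O9-N3 forms. The bond N3-N4, double in the reactant, drops to a single bond, as does the bond from C8 to its carbon neighbour, while the bonds from C8 to the hydroxyl oxygen and from that neighbour to the amino nitrogen become double as drawn. The methoxy group thus migrates from carbon to nitrogen across the one carbon atom that lies between C8 and N3. At the saddle point the reacting atoms form a ring of four atoms.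

How high is the climb to this saddle point, and how much does that number move when the level of theory is changed while the structures stay as they were optimised? A convention is needed before any answer: energies are given in electronic energy at B3LYP-D3(BJ)/def2-SVP in the gas phase, unless something else is named, and a barrier is counted from the minimum at the reactant end of the path. At the geometry's own level the calculation gives an 88.8 kcal/mol barrier in electronic energy above the minimum at the reactant end of the path at B3LYP-D3(BJ)/def2-SVP in the gas phase. The energy between the two ends of the path comes out as a 76.4 kcal/mol reaction energy in electronic energy between the minima at the two ends of the path at B3LYP-D3(BJ)/def2-SVP in the gas phase.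

The other levels are single points on these optimised structures, taken here in the order of their names. For the level that lacks the dispersion correction the calculation gives an 88.7 kcal/mol barrier in electronic energy above the minimum at the reactant end of the path at B3LYP/def2-SVP//B3LYP-D3(BJ)/def2-SVP in the gas phase, and in electronic energy in the gas phase, the change from B3LYP-D3(BJ)/def2-SVP to B3LYP/def2-SVP//B3LYP-D3(BJ)/def2-SVP moves the barrier, counted from the minimum at the reactant end of the path, by 0.0 kcal/mol, which counts as about the same. The reaction energy there is a 76.5 kcal/mol reaction energy in electronic energy between the minima at the two ends of the path at B3LYP/def2-SVP//B3LYP-D3(BJ)/def2-SVP in the gas phase. Next comes a level with a different functional and a different basis set, for which the calculation gives a 94.9 kcal/mol barrier in electronic energy above the minimum at the reactant end of the path at M06-2X/def2-TZVP//B3LYP-D3(BJ)/def2-SVP in the gas phase. Against the starting value, in electronic energy in the gas phase, the change from B3LYP-D3(BJ)/def2-SVP to M06-2X/def2-TZVP//B3LYP-D3(BJ)/def2-SVP raises the barrier, counted from the minimum at the reactant end of the path, by 6.1 kcal/mol. Beside it stands a 79.6 kcal/mol reaction energy in electronic energy between the minima at the two ends of the path at M06-2X/def2-TZVP//B3LYP-D3(BJ)/def2-SVP in the gas phase. What does the remaining level give for the same climb? The calculation gives a 90.7 kcal/mol barrier in electronic energy above the minimum at the reactant end of the path at ωB97M-V/def2-TZVP//B3LYP-D3(BJ)/def2-SVP in the gas phase, accompanied by a 78.6 kcal/mol reaction energy in electronic energy between the minima at the two ends of the path at ωB97M-V/def2-TZVP//B3LYP-D3(BJ)/def2-SVP in the gas phase. As for the shift, in electronic energy in the gas phase, the change from B3LYP-D3(BJ)/def2-SVP to ωB97M-V/def2-TZVP//B3LYP-D3(BJ)/def2-SVP raises the barrier, counted from the minimum at the reactant end of the path, by 1.9 kcal/mol.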